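Let us put the starting material on the board, `c1ccc([C@H:3]([O:4][CH:9]=[CH2:7])[CH:1]=[CH2:8])cc1`, and read off what sits where. C3 is the busy carbon. It carries the phenyl ring, the oxygen O4 and the vinyl group made of C1 and C8. On the other side of O4 hangs a second vinyl group, C9 and C7. Six atoms stand in a row, C7, C9, O4, C3, C1 and C8, and the two ends of that row are both methylene carbons.

The product is `c1ccc(/[CH:3]=[CH:1]/[CH2:8][CH2:7][CH:9]=[O:4])cc1`. Comparing the two drawings, C7-C8 forms and O4-C3 breaks. C9-O4 rises to a double bond and becomes the aldehyde group, and C3-C1 rises to a double bond next to the phenyl ring. C7-C9 drops to a single bond, and C1-C8 drops to a single bond too. In the transition state the reacting atoms form a ring of six, and the shape we are looking at is the boat.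

What would one guess from the drawings alone? The forecaster reasoned that the phenyl ring would weaken the bond between oxygen and the benzylic carbon as that bond stretches. It reasoned further that the ring would pick up conjugation as C3 becomes trigonal. From both effects it expected the carbon-oxygen bond to give way before the new carbon-carbon bond is made. The forecaster judged that the boat should cost more than a chair would, and it guessed the barrier on those grounds. The forecaster thought the exchange of a vinyl ether for a carbonyl and a conjugated alkene should release much energy, so it expected an early transition state. It also expected a single saddle with nothing in between.

Now we walk the path from the reactant end, and we need our conventions: what follows is electronic energy at B3LYP-D3(BJ)/def2-SVP in the gas phase wherever nothing else is named, with each barrier counted from the minimum at the reactant end of the path. Also, bond orders are Wiberg bond orders in the IAO basis and charges are IAO charges.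

We watch two things at each stop, the distance between the methylene ends and the bond from O4 to the benzylic carbon. Near the start of the stretch, at 2% of the stretch of the path in which the bonds change the electronic energy at B3LYP-D3(BJ)/def2-SVP in the gas phase is 15.4 kcal/mol above the minimum at the reactant end of the path, with C7-C8 at 2.94 Å (bond order 0.02), O4-C3 at 1.49 Å (0.84).

How high is the top? The calculation gives a 26.5 kcal/mol barrier in electronic energy above the minimum at the reactant end of the path at B3LYP-D3(BJ)/def2-SVP in the gas phase. Beside it the calculation puts a 35.5 kcal/mol barrier in electronic energy above the minimum at the reactant end of the path at M06-2X/def2-TZVP//B3LYP-D3(BJ)/def2-SVP in the gas phase. On the height, the blind forecast of 28.0 kcal/mol for the barrier in electronic energy above the minimum at the reactant end of the path at B3LYP-D3(BJ)/def2-SVP in the gas phase came out 1.5 kcal/mol too high, which counts as a hit.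

Where on the stretch does that top lie? Here the transition state comes at 40% of the stretch of the path in which the bonds change. On its position, the blind forecast that the transition state would be early does not hold: judged by how far the bond changes have come, the transition state is central.

Which of the two sigma bonds has moved on there? The calculation says that O4-C3 is further along than C7-C8 at the transition state. Over the whole stretch, O4-C3 is half changed at 31% of the stretch of the path in which the bonds change, and C7-C8 is half changed at 64% of that stretch. On the sequence, the blind forecast that O4-C3 would change before C7-C8 along the path holds: along the path O4-C3 changes before C7-C8.

Next we move on to the product end of the stretch and look at the same pair of atom contacts again. There, at 97% of the stretch of the path in which the bonds change the electronic energy at B3LYP-D3(BJ)/def2-SVP in the gas phase is -2.9 kcal/mol above the minimum at the reactant end of the path, with C7-C8 at 1.71 Å (bond order 0.90), O4-C3 at 2.48 Å (0.02).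

What remains is the form of the path as a whole: the blind forecast that the path would run in one stage holds: the path has a single stage.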